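`CC(=O)[C:4]1=[C:9](C)[N:10](C)[C:1](=[O:2])[C:5]1=[O:3]>>CC(=O)[C:4](/[C:9](C)=[N:10]/C)=[C:5]=[O:3].[C-:1]#[O+:2]`

`C[C:9]1=[C:4](C(F)(F)F)[C:5](=[O:3])[C:1](=[O:2])[N:10]1C>>C/[C:9]([C:4](C(F)(F)F)=[C:5]=[O:3])=[N:10]\C.[C-:1]#[O+:2]`

The two reactions drawn here belong to one class: read from left to right, each is a loss of carbon monoxide from a pyrrole-2,3-dione to an imidoylketene.

The acetyl member and the trifluoromethyl member start from the same skeleton: a five-membered ring with one nitrogen and two neighbouring carbonyl groups. Going round the ring, N10 carries a methyl group and is bonded to the carbonyl carbon C1, which bears O2. C1 is bonded to the second carbonyl carbon C5, which bears O3. C5 is bonded to C4, and C4 is double-bonded to C9, which carries a methyl group and is bonded back to N10. In both reactions N10-C1 and C1-C5 break, and no new bond forms as drawn. C1 and O2 leave the ring as carbon monoxide, and the ring opens. N10-C9 rises to a double bond, C4-C9 drops to a single bond, C5-C4 rises to a double bond, and C1-O2 rises to a triple bond. One group is changed: C4 carries an acetyl group in the acetyl member and a trifluoromethyl group in the trifluoromethyl member. C4 belongs to neither breaking bond; it stands next to C5, one end of C1-C5. Each reaction gives carbon monoxide and an open-chain imidoylketene, with the changed group still on C4, between the ketene carbon C5 and the imine carbon C9.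

The zero of both barriers is the reactant at its lowest located minimum; the geometries come from B3LYP-D3(BJ)/def2-SVP for both levels; no lower barrier is named where the two lie within 1.0 kcal/mol; the numbers compared are electronic energies in the gas phase.

At B3LYP-D3(BJ)/def2-SVP the calculation gives 50.4 kcal/mol for the acetyl member and 48.4 kcal/mol for the trifluoromethyl member: the two lie 2.0 kcal/mol apart, and the trifluoromethyl member has the lower barrier.

At B3LYP-D3(BJ)/def2-TZVP the barrier is 44.2 kcal/mol for the acetyl member and 43.6 kcal/mol for the trifluoromethyl member: 0.6 kcal/mol apart, and so too close to call.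

Going from B3LYP-D3(BJ)/def2-SVP to B3LYP-D3(BJ)/def2-TZVP, the barrier of the acetyl member moves by -6.2 kcal/mol, that of the trifluoromethyl member by -4.8 kcal/mol: the gap (the trifluoromethyl member's barrier less the acetyl member's) goes from -2.0 kcal/mol to -0.6 kcal/mol and so moves by 1.4 kcal/mol.

For the 202 pairs counted in this class, which 139 reactions make up, a single barrier moves by a median of 5.1 kcal/mol, the gap of a pair by a median of 0.3 kcal/mol, signs left aside; eight of ten gaps keep within 0.5 kcal/mol; of the 139 pairs whose gap is called at B3LYP-D3(BJ)/def2-SVP, the order is kept at B3LYP-D3(BJ)/def2-TZVP by 126, turned round by none and too close to call for 13; this pair is among those counted.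

As for a further pair of this class, the estimate of the gap at B3LYP-D3(BJ)/def2-TZVP is the gap at B3LYP-D3(BJ)/def2-SVP, to within 0.5 kcal/mol in eight cases of ten; a barrier by itself moves by 5.1 kcal/mol in the median, at least twice as far as a gap (0.3 kcal/mol); these numbers are on the change of level alone, not on how true either level is.

This pair's gap moves by 1.4 kcal/mol, beyond the 0.5 kcal/mol that eight of ten keep; the pair's order, called at B3LYP-D3(BJ)/def2-SVP, comes too close to call at B3LYP-D3(BJ)/def2-TZVP.

How often such an estimate holds was counted on some computed cases of the class; for further cases it may hold less often.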